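How high is the barrier for this palladium step? Here is the step: `[Pd:5]([C@H:2](C(=O)OC)[CH2:4]c1cccc(c1N(C1=NCCN1)CC)Br)(<-[P:6](C(C)(C)C)(C(C)(C)C)C(C)(C)C)[Cl:1]>>[PdH:5]<-1([Cl:1])(<-[P:6](C(C)(C)C)(C(C)(C)C)C(C)(C)C)<-[CH:2](=[CH:4]1c1cccc(c1N(C1=NCCN1)CC)Br)C(=O)OC`. As drawn, the step is a beta-hydride elimination at palladium. All the numbers here share an origin. The source of both energies and geometries is OrbMol v2, a neural network potential. The ligands on Pd5 at the start include tri-tert-butylphosphine and chloride. Reading round the metal, Pd5 also holds C2, which carries a methyl ester, and C2 is bonded to C4, which carries H4 and an aryl ring. On that ring, the carbon beside the attachment to C4 holds a nitrogen bearing an ethyl group and a five-membered ring containing nitrogens, and the carbon after it holds bromine. In the drawing Pd5-H4 forms while C4-H4 breaks; C4 joins Pd5 as part of the bound alkene. It is not drawn, but at the start H4 and C4 are already held by Pd5, an agostic contact.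

A blind forecast came first, made from a note on the starting form, the drawing and the kind of step, with no number in hand. The forecaster reasoned that the agostic hold had already paid for bringing the hydrogen to the metal, and that the huge phosphine kept Pd5 with just this weak extra contact, with nothing to leave and no site to open, so it pictured a short hop of H4 from C4 to Pd5 over a small barrier. It took the ester on C2 to make the alkyl carbon a poorer donor and the new alkene electron-poor, a good acceptor of back-donation, with the aryl ring on C4 helping the alkene form while crowding the metal. It liked the end, with hydride opposite chloride and the alkene opposite the phosphine, which eased the strong alkyl-phosphine opposition of the start. Against that it weighed a strong agostic contact and a true metal-carbon sigma bond traded for a weaker alkene hold, and it called the step mildly uphill. A mildly uphill step, it argued, put the saddle late, near the hydride product, with the new hydride bond almost finished and C4-H4 well stretched.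

Now for the calculation. OrbMol v2 imitates ωB97M-V/def2-TZVPD; a small network trained at this level on similar steps corrected its electronic energies. Energies first. The measure is gas-phase electronic energy, from the first minimum. The path passes over a saddle point 3.0 kcal/mol above the start. The barrier rests on a single initial conformer. The guess for the barrier, 5.0 kcal/mol, turned out 2.0 kcal/mol too high. The end lies 1.9 kcal/mol below the start. On end minus start the forecaster offered 2.0 kcal/mol, which is 3.9 kcal/mol too high. In one direction, forward or back, the barrier is near the error of the method. Electronic energies contain no zero-point energy, and a hydrogen moves in this step.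

The bonds of the moving hydrogen come next, each with its verdict. Pd5-H4 is 1.55 Å in the transition state and 1.50 Å in the second minimum. The guess for Pd5-H4 in the transition structure, 1.59 Å, turned out 0.04 Å too long. C4-H4 is 1.22 Å in the first minimum and 1.63 Å in the transition state. On C4-H4 at the transition state the forecaster named 1.46 Å, which is 0.17 Å too short. The frame around the metal reads as follows. Pd5-C4 is 2.28 Å in the first minimum and 2.25 Å in the transition state. Pd5-C2 goes from 2.04 Å through 2.15 Å at the saddle point to 2.29 Å. C2-C4 is 1.48 Å in the first minimum, 1.41 Å in the transition state and 1.36 Å in the second minimum. Pd5-Cl1 moves from 2.32 Å in the first minimum to 2.38 Å in the transition state and to 2.43 Å in the second minimum. Pd5-P6 is 2.40 Å in the first minimum, 2.34 Å at the transition state and 2.29 Å in the second minimum. Last comes the shape of the end. At the end the two groups on the bound alkene stand on opposite sides of the double bond. At the start C2 stands across Pd5 from P6, at the end the former H4 from Cl1; forms with the ligands rearranged were not computed. Just this one step of the cycle was computed.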